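`O=[N+]([O-])c1cccc(-c2ccc[c:5]([N:1]=[N+:9]=[N-:3])[n:8]2)c1>>O=[N+]([O-])c1cccc(-c2ccc[c:5]3[n:1][n:9][n:3][n:8]23)c1`

`c1cc(-c2ccoc2)[n:8][c:5]([N:1]=[N+:9]=[N-:3])c1>>c1cc(-c2ccoc2)[n:8]2[n:3][n:9][n:1][c:5]2c1`

Taken from left to right as drawn, each of the two reactions is an azide-tetrazole ring closure.

Both reactions share one reacting core: a six-membered pyridine ring in which the ring nitrogen N8 is bonded to C5, and C5 carries a chain of three nitrogen atoms, N1, N9 and N3, with N1 on the carbon and N3 at the free end. That description holds for the left-hand side of the 3-nitrophenyl member and of the 3-furyl member alike, and in each the chain bears a formal positive charge on N9 and a formal negative charge on N3. On the right-hand side of each member stands a fused bicyclic molecule with no formal charges in its tetrazole ring, a five-membered ring of C5, N1, N9, N3 and N8 that shares the C5-N8 bond with the six-membered ring. The right-hand side has one bond that the left-hand side lacks, N8-N3, and it closes that ring. As drawn, no bond between labelled atoms is gone. C5-N1 gains double-bond character, and N1-N9 loses it. The one changed group is the substituent on the six-membered ring: the 3-nitrophenyl group in the 3-nitrophenyl member, the 3-furyl group in the 3-furyl member. On both sides of each reaction, that group stands on the other ring neighbour of N8, so it is next to an atom whose bonds change.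

Structures are not part of the comparison: reactants and products are those optimised at B3LYP-D3(BJ)/def2-SVP for both levels; right-hand side less left-hand side, taken between the reactant and the product, each at its lowest located minimum: that is either member's reaction energy; lower means further towards the negative; at 1.0 kcal/mol or less apart, two reaction energies are too close to call; neither the kind of energy nor the medium changes: each number is an electronic reaction energy in the gas phase.

The 3-nitrophenyl member has a reaction energy of 5.5 kcal/mol at B3LYP/def2-SVP, the 3-furyl member one of 1.4 kcal/mol; the difference comes to 4.1 kcal/mol, and the lower value belongs to the 3-furyl member.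

For the reaction energy at B3LYP-D3(BJ)/def2-SVP the calculation returns 4.3 kcal/mol for the 3-nitrophenyl member and 0.0 kcal/mol for the 3-furyl member, so that the 3-furyl member lies 4.3 kcal/mol lower.

Subtracting the 3-nitrophenyl member's reaction energy from the 3-furyl member's gives the energy of a formal exchange: the 3-furyl member's reaction forwards, the 3-nitrophenyl member's backwards.

Putting B3LYP-D3(BJ)/def2-SVP in place of B3LYP/def2-SVP shifts the 3-nitrophenyl member's reaction energy by -1.2 kcal/mol and the 3-furyl member's by -1.4 kcal/mol; the difference was -4.1 kcal/mol and becomes -4.3 kcal/mol: a change of 0.2 kcal/mol.

The count for this class covers 447 pairs built from 391 reactions: 0.1 kcal/mol is the median size of a difference's change, 0.7 kcal/mol that of a reaction energy's shift; in eight pairs out of ten the change is 0.1 kcal/mol or less; a lower member can be named at B3LYP/def2-SVP in 166 pairs: at B3LYP-D3(BJ)/def2-SVP the same member is lower in 159, the other in none, and the call is too close in 7; this pair was itself counted for the class.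

On a further pair from this class, the difference at B3LYP/def2-SVP serves as the estimate at B3LYP-D3(BJ)/def2-SVP, to within 0.1 kcal/mol eight times out of ten; of the 166 ranked pairs the ranking survives in 159; single reaction energies are shifted at least twice as much, 0.7 kcal/mol against 0.1 kcal/mol in the median; the 0.1 kcal/mol reflects how the differences scatter, not how accurate either level is.

Held against that rule, this pair's difference changes by 0.2 kcal/mol, outside the rule's 0.1 kcal/mol; the 3-furyl member stays the lower member, at B3LYP/def2-SVP and at B3LYP-D3(BJ)/def2-SVP.

How often such an estimate holds was counted on some computed cases of the class; for further cases it may hold less often.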